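Let us put the step on the board: `CC(C)[C:3](=[O:6])[CH2:5][SiH3:4]>>CC(C)[C:3]([O:6][SiH3:4])=[CH2:5]`. We start on the left. C3 is the carbonyl carbon, double-bonded to O6, and it carries an isopropyl group on one side and the methylene carbon C5 on the other. C5 bears the silyl group, whose silicon, Si4, holds three hydrogens. On the right, the isopropyl group stays on C3, O6 bears Si4, and C5 is a methylene end.

As drawn, from left to right, this step is a 1,3-shift of a silyl group from carbon to oxygen.

Reading across the two sides, Si4-O6 forms and Si4-C5 breaks. C5-C3 rises to a double bond and C3-O6 drops to a single bond.

The saddle point and the minima on both sides are optimised at B3LYP-D3(BJ)/def2-SVP, and every other level is a single point on those structures. We have three questions. How high is the saddle point above the reactant? How far does that number differ from level to level? And what reaction energy does each level give for the product?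

For the energies, unless something else is named, barriers are counted from the reactant at its lowest located minimum and given in electronic energy, in the gas phase, at B3LYP-D3(BJ)/def2-SVP. For the height of this saddle point, one set of structures, the saddle point and the minima on both sides as optimised at B3LYP-D3(BJ)/def2-SVP, gives a barrier in electronic energy above the reactant at its lowest located minimum in the gas phase of 31.9 kcal/mol at B3LYP-D3(BJ)/def2-SVP, 31.2 kcal/mol at B3LYP/6-31G(d), 31.7 kcal/mol at B3LYP/def2-SVP, 28.3 kcal/mol at PBE0-D3(BJ)/def2-TZVP, 28.1 kcal/mol at ωB97M-V/def2-TZVP and 34.4 kcal/mol at ωB97X-D/6-311+G(d,p).

Now the other end of the path, the product against the reactant. We start a column on the board with a -5.5 kcal/mol reaction energy between the reactant and the product, each at its lowest located minimum, in electronic energy at B3LYP-D3(BJ)/def2-SVP in the gas phase. Next goes a -4.5 kcal/mol reaction energy between the reactant and the product, each at its lowest located minimum, in electronic energy at B3LYP/6-31G(d)//B3LYP-D3(BJ)/def2-SVP in the gas phase. Beside it we write a -5.9 kcal/mol reaction energy between the reactant and the product, each at its lowest located minimum, in electronic energy at B3LYP/def2-SVP//B3LYP-D3(BJ)/def2-SVP in the gas phase. Under those stands a -5.6 kcal/mol reaction energy between the reactant and the product, each at its lowest located minimum, in electronic energy at PBE0-D3(BJ)/def2-TZVP//B3LYP-D3(BJ)/def2-SVP in the gas phase. Then comes a -7.7 kcal/mol reaction energy between the reactant and the product, each at its lowest located minimum, in electronic energy at ωB97M-V/def2-TZVP//B3LYP-D3(BJ)/def2-SVP in the gas phase. The column closes with a -1.6 kcal/mol reaction energy between the reactant and the product, each at its lowest located minimum, in electronic energy at ωB97X-D/6-311+G(d,p)//B3LYP-D3(BJ)/def2-SVP in the gas phase.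

We return to the barriers and set each level against the geometry's own, line by line, in the order of the list of barriers. From B3LYP-D3(BJ)/def2-SVP to B3LYP/6-31G(d)//B3LYP-D3(BJ)/def2-SVP the barrier, counted from the reactant at its lowest located minimum, moves by 0.7 kcal/mol: the two values count as about the same; both barriers are in electronic energy in the gas phase. On the next line, from B3LYP-D3(BJ)/def2-SVP to B3LYP/def2-SVP//B3LYP-D3(BJ)/def2-SVP the barrier, counted from the reactant at its lowest located minimum, moves by 0.2 kcal/mol: the two values count as about the same; both barriers are in electronic energy in the gas phase. One line down, from B3LYP-D3(BJ)/def2-SVP to PBE0-D3(BJ)/def2-TZVP//B3LYP-D3(BJ)/def2-SVP the barrier, counted from the reactant at its lowest located minimum, falls by 3.6 kcal/mol; both barriers are in electronic energy in the gas phase. Below that, from B3LYP-D3(BJ)/def2-SVP to ωB97M-V/def2-TZVP//B3LYP-D3(BJ)/def2-SVP the barrier, counted from the reactant at its lowest located minimum, falls by 3.8 kcal/mol; both barriers are in electronic energy in the gas phase. On the closing line of the board, from B3LYP-D3(BJ)/def2-SVP to ωB97X-D/6-311+G(d,p)//B3LYP-D3(BJ)/def2-SVP the barrier, counted from the reactant at its lowest located minimum, rises by 2.5 kcal/mol; both barriers are in electronic energy in the gas phase.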